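The groups on the reacting atoms can be read off the reaction as drawn: `[CH2:4]=[N+:5]=[N-:2].CC[C:8](C(=O)OC)=[CH2:9]>>CC[C@:8]1(C(=O)OC)[N:2]=[N:5][CH2:4][CH2:9]1`. As drawn, from left to right, this step is a 1,3-dipolar cycloaddition of a diazo compound to an alkene.

What sits on the reacting atoms of the diazo compound, `[CH2:4]=[N+:5]=[N-:2]`? Its three heavy atoms form a chain in the order C4, N5, N2. C4 is a methylene carbon with two hydrogens and no other substituent. N5, the middle atom, carries a formal positive charge. N2, the outer atom, carries a formal negative charge and bears no further group. C4-N5 and N5-N2 are both drawn as double bonds.

What sits on the reacting atoms of the alkene, `[CH2:9]=[C:8](CC)C(=O)OC`? Its double bond joins C8 to C9. C9 is a methylene end with two hydrogens. C8 bears an ethyl group and a methyl ester group, and the carbonyl carbon of the ester is bonded directly to C8. Both substituents of the alkene stand on C8, and C9 has none.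

Which atoms of the two molecules become bonded? The labels pair C4 with C9 and N2 with C8. C4-C9 forms and joins the two methylene carbons. N2-C8 forms and joins the outer nitrogen to the carbon that bears the ethyl and ester groups. Two new bonds form, and none breaks.

What becomes of the drawn double bonds? C4-N5 drops to a single bond. C9-C8 drops to a single bond. N5-N2 is drawn as a double bond on each side of the arrow.

What is new in the product, `CC[C@@:8]1(C(=O)OC)[CH2:9][CH2:4][N:5]=[N:2]1`? The two new bonds close a ring of five atoms, and this ring holds a nitrogen-nitrogen double bond and no formal charge. C8 now bears four different groups: the ethyl group, the ester group, N2 and C9. The product is drawn with one configuration at this centre.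

Counted from the separated molecules; in this class two molecules meet at the saddle point; all at B3LYP-D3(BJ)/def2-SVP, geometries and harmonic frequencies too, as ideal gases at 298.15 K and 1 atm each. From electronic to Gibbs free energy a barrier adds three changes: zero-point energy, thermal enthalpy, and entropy times minus the temperature. A correction of +13.5 kcal/mol leads from 6.7 kcal/mol in electronic energy to 20.2 kcal/mol in free energy. The entropy term alone comes to +12.5 kcal/mol: at the saddle point two molecules move as one unit, and free motion has turned into vibration.

641 reactions of the class are counted: their median correction is +14.4 kcal/mol, and four of five run from +13.4 kcal/mol to +15.5 kcal/mol; here it lies inside that range. Adding 14.4 kcal/mol to the electronic barrier of each of these reactions gave the one in free energy to within 1.1 kcal/mol in at least four cases in five: the margin to keep. For this reaction the sum is 21.1 kcal/mol, the computed barrier 20.2 kcal/mol: a gap of 0.9 kcal/mol, inside the margin.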